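Take `C/[N+:3]([CH2-:2])=[CH:7]\C#N.C[C:5]#[C:4]C=O>>C[N:3]1[CH2:2][C:5](C)=[C:4](C=O)[C@@H:7]1C#N`: you have two bonds to make, the new bonds C7-C4 and C2-C5. The step drawn here, read from left to right, is a 1,3-dipolar cycloaddition of an azomethine ylide to an alkyne.

What are you looking at on the left? One partner, `[CH2-:2]/[N+:3](C)=[CH:7]/C#N`, offers a chain of three reacting atoms: C2, N3 and C7. C2 is a methylene end with two hydrogens and a formal negative charge. N3 carries the formal positive charge and a methyl group, and it has a single bond to C2 and a double bond to C7. C7 bears one hydrogen and the cyano group.

And the other partner? `C[C:5]#[C:4]C=O` is an open chain with a triple bond in it. C4 and C5 are the two carbons of the triple bond. C5 bears a methyl group, and C4 bears the aldehyde group.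

Which end meets which? As drawn, the methylene end C2 meets C5, the carbon with the methyl group. C7, the carbon with the cyano group, meets C4, the carbon with the aldehyde group. What becomes of the triple bond? C4-C5 drops to a double bond, while N3-C7 drops from a double to a single bond. Does anything leave? Every atom of both partners stands in the product, and no bond breaks outright.

Now look at the right-hand side, `C[C:5]1=[C:4](C=O)[C@H:7](C#N)[N:3](C)[CH2:2]1`. What is new there? You find a ring of five atoms, N3, C2, C5, C4 and C7, with no formal charge left on any of them. C7 is now a stereocentre, drawn with one configuration, and it bears the cyano group and its hydrogen inside that new ring.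

On geometries from B3LYP-D3(BJ)/def2-SVP throughout: electronic energies in the gas phase, with barriers from the complex of the two partners. Counted from the separated molecules this step's barrier at B3LYP-D3(BJ)/def2-SVP is negative, -3.5 kcal/mol: the two first bind to a complex 6.8 kcal/mol below them, and the saddle point still lies below where they started; so the barriers here count from that complex. The depth of the complex is no sharp number here: in a double-zeta basis close partners borrow each other's basis functions, and that lowers both the complex and the transition state by a few kcal/mol against the separated molecules. 3.3 kcal/mol at B3LYP-D3(BJ)/def2-SVP, 4.2 kcal/mol at B3LYP-D3(BJ)/def2-TZVP: this step's barrier moves by +0.9 kcal/mol between the two. In its class, 137 steps computed alike, the same change comes to +0.9 kcal/mol in the median and to between +0.2 kcal/mol and +1.4 kcal/mol in eight of ten: this step lies inside that span. What to allow for on a next step of this class computed alike: 0.7 kcal/mol around the barrier at B3LYP-D3(BJ)/def2-SVP with the class's median added, as in eight of ten or more of these steps. For this step too the sum came within the allowance: 4.2 kcal/mol, 0.0 kcal/mol from its barrier at B3LYP-D3(BJ)/def2-TZVP; with nothing added the two barriers lie 0.9 kcal/mol apart; this step is one of the 137 steps counted.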